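`C[C:3]1=[CH:7][CH2:6][S:10](=O)(=O)[CH2:4][CH:8]=[C:5]1c1ccccc1Cl`

Can you take me through this ring as drawn, atom by atom, and then tell me what its numbers say for a step of this kind?

Gladly. Begin with the groups around the two bonds at S10: that sulfur carries two oxo oxygens and stands in the ring between C4 and C6, and each of those two carbons bears two hydrogens. The step as drawn is `C[C:3]1=[CH:7][CH2:6][S:10](=O)(=O)[CH2:4][CH:8]=[C:5]1c1ccccc1Cl>>C/[C:3]([CH:7]=[CH2:6])=[C:5](\c1ccccc1Cl)[CH:8]=[CH2:4].O=[S:10]=O`.

As drawn, from left to right, this step is a cheletropic loss of sulfur dioxide from a 2,7-dihydrothiepine 1,1-dioxide to a hexa-1,3,5-triene whose middle double bond is cis along the chain.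

In the triene that forms, the chain runs cis through the middle double bond, so the two other groups on that bond, one of them a methyl group, stand cis to each other; whether the bond is labelled E or Z depends only on the priority ranks of its groups.

The molecule on the left is a seven-membered ring of six carbons and one sulfur. Beside C6 lies C7, which bears one hydrogen and is double-bonded to C3, the carbon with the methyl group. Beside C4 lies C8, which bears one hydrogen and is double-bonded to C5, the carbon with a phenyl ring that has a chlorine on the carbon next to the point of attachment. A single bond between C3 and C5 closes the ring.

Two molecules stand on the right. One is sulfur dioxide, with S10 bound to its two oxygens and to no carbon. The other is an open chain of six carbons running C6, C7, C3, C5, C8, C4, with methylene ends at C6 and C4.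

Two bonds break, C6-S10 and C4-S10. No two atoms that stood apart on the left are joined on the right. C6-C7 rises to a double bond, as do C8-C4 and C3-C5. C7-C3 drops to a single bond, and C5-C8 drops to a single bond.

Each reaction energy is taken between the separate, relaxed molecules of the two sides; the energies are electronic, in the gas phase; only the level of the energy changes: the geometries are those of B3LYP-D3(BJ)/def2-SVP.

For this step the calculation gives a reaction energy of 15.8 kcal/mol at B3LYP-D3(BJ)/def2-SVP and of 18.8 kcal/mol at B3LYP-D3(BJ)/def2-TZVP; the shift is +3.0 kcal/mol.

Over 137 counted steps of this class, the shift has a median of +3.2 kcal/mol, eight of ten from +1.7 kcal/mol to +3.9 kcal/mol; this step is among those counted and lies inside that span.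

With a further step of this class in hand, the reaction energy at B3LYP-D3(BJ)/def2-TZVP is estimated as the one at B3LYP-D3(BJ)/def2-SVP plus 3.2 kcal/mol, allowing 1.5 kcal/mol (how far the span above reaches from its median); the margin is on the shift between the two levels alone, not on how accurate either level is.

Applied to this step, the rule turns 15.8 kcal/mol into 19.0 kcal/mol (plus 3.2 kcal/mol), against 18.8 kcal/mol at B3LYP-D3(BJ)/def2-TZVP; 0.2 kcal/mol apart, inside the margin.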